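The drawing `COC(=O)C[N+:6](=[CH2:8])[O-:1].O=C(C(F)(F)F)[CH:9]=[CH2:5]>>COC(=O)C[N:6]1[CH2:8][CH2:5][C@@H:9](C(=O)C(F)(F)F)[O:1]1` puts a methoxycarbonylmethyl group on N6 of the left-hand molecule and a trifluoroacetyl group on C9 of the right-hand one. As drawn, from left to right, this step is a 1,3-dipolar cycloaddition of a nitrone to an alkene.

In the nitrone, N6 carries a formal positive charge and has three partners: the methylene carbon C8 through a double bond, O1 through a single bond, and the methylene carbon of the methoxycarbonylmethyl group. O1 carries the formal negative charge. In the alkene, C5 is a methylene end with two hydrogens, and C9 bears one hydrogen and the carbonyl carbon of the trifluoroacetyl group.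

The product is one molecule with no formal charge at N6 or O1. On this side two bonds are new: C8-C5 forms between the two methylene carbons, and O1-C9 forms between the nitrone oxygen and the alkene carbon that bears the trifluoroacetyl group. C8-N6 drops to a single bond, and C5-C9 drops to a single bond. No connection of either reactant is severed. The new bonds close a five-membered ring that runs from N6 through C8, C5, C9 and O1 and back to N6, with nitrogen and oxygen as ring neighbours. The methoxycarbonylmethyl group stands on the ring at N6. C9 is now a stereocentre, drawn with one defined configuration, and its ring partners are C5 and O1; its remaining substituents are the hydrogen and the trifluoroacetyl group.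

All energies are electronic energies in the gas phase; the geometries come from B3LYP-D3(BJ)/def2-SVP and stay the same at both levels; each reaction energy is taken between the separate, relaxed molecules of the two sides. This step's reaction energy reads -23.9 kcal/mol at B3LYP/def2-SVP and -33.9 kcal/mol at B3LYP-D3(BJ)/def2-SVP; the shift is -10.0 kcal/mol. In this class, with 482 steps counted, the median shift is -7.4 kcal/mol, with eight of ten between -9.0 kcal/mol and -6.1 kcal/mol; among those counted, this step lies under that span. For a further step of this class, the class's rule gives its reaction energy at B3LYP-D3(BJ)/def2-SVP as the one at B3LYP/def2-SVP less 7.4 kcal/mol, give or take 1.6 kcal/mol, that span's farthest reach from its median; the margin is on the shift between the two levels alone, not on how accurate either level is. Applied to this step, the rule turns -23.9 kcal/mol into -31.3 kcal/mol (less 7.4 kcal/mol); at B3LYP-D3(BJ)/def2-SVP the calculation gives -33.9 kcal/mol; 2.6 kcal/mol apart, outside the margin.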